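`C/[C:5](=[CH:2]/[CH:7]=[N:4]/C1CC1)[O:1][SiH:8](C)C>>C[C:5](/[CH:2]=[CH:7]\[N:4](C1CC1)[SiH:8](C)C)=[O:1]`

`CC/[N:4]=[CH:7]/[CH:2]=[C:5](/C)[O:1][SiH:8](C)C>>CC[N:4](/[CH:7]=[CH:2]\[C:5](C)=[O:1])[SiH:8](C)C`

The two reactions shown share their class: either one, taken from left to right as drawn, is a 1,5-shift of a silyl group from oxygen to nitrogen.

The single change between the two structures is the group on N4: cyclopropyl in the cyclopropyl member, ethyl in the ethyl member. The cyclopropyl group is a ring of three carbon atoms; the ethyl group is an open chain of two carbon atoms. On the left-hand side of each reaction stands one molecule with an open-chain backbone: a dimethylsilyl group on O1, and O1 on C5, which bears a methyl group and is double-bonded to C2. C2 is joined by a single bond to C7, and C7 is double-bonded to N4. On the right-hand side stands one molecule as well, with the dimethylsilyl group on N4 and O1 as a carbonyl oxygen on C5. In both reactions the new bond is N4-Si8, and O1-Si8 is lost. C5-O1 rises to a double bond and C7-C2 rises to a double bond, while N4-C7 drops to a single bond and C2-C5 drops to a single bond. On the left-hand side the changed group stands on N4, an atom whose bonds change, with C7 as its one neighbour in the chain. On the right-hand side it stands on N4 as well, with Si8 and C7 as neighbours.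

Either member's reaction energy is a difference between the reactant and the product, each at its lowest located minimum: right-hand side less left-hand side; structures are not part of the comparison: reactants and products are those of B3LYP-D3(BJ)/def2-SVP, and so are the harmonic frequencies; lower means further towards the negative; at 1.0 kcal/mol or less apart, two reaction energies are too close to call; the reaction energies compared come from the single level B3LYP-D3(BJ)/def2-SVP, for the gas phase; in the free energies the temperature is 298.15 K and each molecule is an ideal gas at 1 atm.

In electronic energy the reaction energy of the cyclopropyl member is 0.0 kcal/mol and that of the ethyl member -2.1 kcal/mol: a difference of 2.1 kcal/mol, and the ethyl member lies lower.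

For the reaction energy in free energy the calculation returns 0.4 kcal/mol for the cyclopropyl member and -1.6 kcal/mol for the ethyl member; the two differ by 2.0 kcal/mol, with the ethyl member the lower.

The difference, the ethyl member's reaction energy less the cyclopropyl member's, is itself a reaction energy: that of a formal exchange, the ethyl member's reaction run forwards and the cyclopropyl member's run backwards.

The step from electronic energy to free energy changes the reaction energy of the cyclopropyl member by +0.4 kcal/mol and that of the ethyl member by +0.5 kcal/mol: the difference goes from -2.1 kcal/mol to -2.0 kcal/mol, a change of 0.1 kcal/mol.

From 35 reactions of this class 32 pairs were formed and counted: a pair's difference changes by a median of 0.2 kcal/mol, against 1.3 kcal/mol for a reaction energy alone, both as sizes; in eight pairs out of ten the change is 0.6 kcal/mol or less; ranking is possible in electronic energy for 20 pairs: in free energy the ranking comes out the same in 17, opposite in none, too close to call in 3; the pairs counted for the class include this pair.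

Given a further pair from this class, carry the difference in electronic energy over unchanged; eight times out of ten the difference in free energy lies within 0.6 kcal/mol of that; the lower member stays the lower in 17 of 20 pairs that can be ranked; single reaction energies are shifted at least twice as much, 1.3 kcal/mol against 0.2 kcal/mol in the median; what is measured is the change of the kind of energy, not the error of the harmonic treatment.

Carried over unchanged, this pair's difference would be off by 0.1 kcal/mol, within the 0.6 kcal/mol allowed; the ranking is the same both times: the ethyl member lies lower in electronic energy and in free energy.

How often such an estimate holds was counted on some computed cases of the class; for further cases it may hold less often.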